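A: Start from the drawings. The methoxy member is `CO[C:3](C)(C)[C:2]#[N:7]`, the hydroxymethyl member `C[C:3](C)(CO)[C:2]#[N:7]`. In each, C3 is a quaternary carbon with two methyl groups and the cyano group, whose atoms are C2 and N7.

B: And the fourth group on C3 is the one thing that varies?

A: Yes. It sits on an atom that changes both of its reacting bonds. C3-C2 breaks and C3-N7 forms, through a ring of three atoms, as in `CO[C:3](C)(C)[C:2]#[N:7]>>CO[C:3](C)(C)[N+:7]#[C-:2]`. In one member an oxygen is bonded directly to C3. In the other a methylene group stands between C3 and the oxygen.

B: What would one expect from that alone?

A: The forecaster pictured the cyano unit bridging C3 side-on, with negative charge expected on the cyano unit and positive charge expected on C3. The forecaster reasoned that an oxygen lone pair directly on C3 should support such a cation-like center. It reasoned that the oxygen one carbon further out could not donate in this way and might even add to the cost. It therefore expected the methoxy member to cross more easily, with a clear gap.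

B: Then the energies. Under which convention?

A: For the convention, what follows is electronic energy at ωB97M-V/def2-TZVP on geometries from B3LYP-D3(BJ)/def2-SVP in the gas phase wherever nothing else is named, with each barrier counted from the minimum at the reactant end of the path. On the order of the two, the blind forecast that the methoxy member would have the lower barrier holds: the barrier in electronic energy above the minimum at the reactant end of the path at ωB97M-V/def2-TZVP//B3LYP-D3(BJ)/def2-SVP in the gas phase for the hydroxymethyl member, 58.0 kcal/mol, is higher than that for the methoxy member, 49.9 kcal/mol.

B: And the size of the difference?

A: The calculation gives a clear statement: the barrier in electronic energy above the minimum at the reactant end of the path at ωB97M-V/def2-TZVP//B3LYP-D3(BJ)/def2-SVP in the gas phase of the methoxy member lies 8.1 kcal/mol below that of the hydroxymethyl member. On the forecast size, the blind forecast of 6.0 kcal/mol for the gap by which the methoxy member would lie below the other, both barriers taken in electronic energy above the minimum at the reactant end of the path at ωB97M-V/def2-TZVP//B3LYP-D3(BJ)/def2-SVP in the gas phase, came out 2.1 kcal/mol too small.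

B: Now the transition states. The varied group stands on C3. I would ask about its charge at once.

A: A word on terms: by bond order is meant the Wiberg bond order in the IAO basis, by charge the IAO charge, at B3LYP-D3(BJ)/def2-SVP. According to the calculation, the charge on C3 at the transition state of the hydroxymethyl member, 0.18 e, is more negative than that at the transition state of the methoxy member, 0.40 e.

B: And the cyano unit across from it?

A: For its carbon, the calculation finds that the charge on C2 at the transition state of the methoxy member, -0.26 e, is more negative than that at the transition state of the hydroxymethyl member, -0.13 e. For its nitrogen, the charge on N7 at the transition state of the hydroxymethyl member, -0.23 e, is more positive than that at the transition state of the methoxy member, -0.33 e.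

B: Where along the path do the saddle points lie?

A: By the calculation, the transition state is central in both members. Within one of them, C3-C2 is further along than C3-N7 at the transition state of the methoxy member.

B: Where does each step end?

A: The calculation finds that the reaction energy in electronic energy between the minima at the two ends of the path at ωB97M-V/def2-TZVP//B3LYP-D3(BJ)/def2-SVP in the gas phase for the methoxy member, 15.0 kcal/mol, is lower than that for the hydroxymethyl member, 17.7 kcal/mol.

B: Then the distances, taking the new contact to nitrogen.

A: In the calculated geometries, C3-N7 at the transition state of the methoxy member, 2.31 Å, is longer than that bond at the transition state of the hydroxymethyl member, 1.98 Å. For the bond to the cyano carbon, C3-C2 at the transition state of the methoxy member, 2.24 Å, is longer than that bond at the transition state of the hydroxymethyl member, 1.92 Å.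

B: Does the C3-C2 distance at the transition state go along with the barrier in this pair?

A: In this pair the lower barrier in electronic energy above the minimum at the reactant end of the path at ωB97M-V/def2-TZVP//B3LYP-D3(BJ)/def2-SVP in the gas phase goes with the longer C3-C2 distance at the transition state.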